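How far does the barrier of this ring-forming step differ from one set of surroundings to another?

Begin with the groups on the atoms that react. One partner, `C/[N:9]=[N+:7](\C)[N-:4]C(C)=O`, is an open chain of three nitrogens. At one end stands N4, which carries the negative formal charge and an acetyl group. The middle atom, N7, carries the positive formal charge and a methyl group. At the other end stands N9, joined to N7 by a double bond and carrying a methyl group of its own. The other partner, `[CH:1]#[C:2]C1OCCO1`, has a carbon-carbon triple bond at the end of the molecule. C1 is the terminal carbon and holds a hydrogen. C2 holds a dioxolane ring, a five-membered ring with two oxygens, and is attached to the ring carbon that stands between those oxygens.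

The reaction as drawn is `CC(=O)[N-:4]/[N+:7](C)=[N:9]/C.C1COC([C:2]#[CH:1])O1>>CC(=O)[N:4]1[N:7](C)[N:9](C)[C:2](C2OCCO2)=[CH:1]1`. Follow the labels across the arrow. N9 is joined to C2, the carbon with the dioxolane ring, and N4 is joined to C1, the carbon with the hydrogen. Two bonds form, N9-C2 and N4-C1, and they close a five-membered ring of N4, N7, N9, C2 and C1. N9-N7 drops to a single bond. C2-C1 drops to a double bond, the one double bond of the new ring. The formal charges on N4 and N7 are gone in the product, `CC(=O)[N:4]1[CH:1]=[C:2](C2OCCO2)[N:9](C)[N:7]1C`, and the acetyl group on N4, the two methyl groups on N7 and N9 and the dioxolane ring on C2 all stay where they stood. What remains to ask is how high the barrier of this step stands.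

Energies are electronic, at B3LYP-D3(BJ)/def2-SVP; the barrier is counted from the complex of the two partners; each number in a solvent rests on single points at the gas-phase geometries and is set against the gas phase; 0.5 kcal/mol or less counts as about the same. For these two partners the calculation finds a barrier of 15.5 kcal/mol in the gas phase. In acetonitrile the conductor-like model raises the barrier by 0.9 kcal/mol and SMD raises it by 0.5 kcal/mol: the second counts as about the same as in the gas phase. In toluene the conductor-like model raises the barrier by 0.6 kcal/mol and SMD raises it by 0.1 kcal/mol: the second counts as about the same as in the gas phase. In the conductor-like model the barrier comes out about the same in acetonitrile and in toluene: 0.3 kcal/mol apart. The charges are IAO charges. The labelled atoms are N4, N7 and N9 of the nitrogen chain and C1 and C2 of the triple bond: N9-C2 and N4-C1 form, N9-N7 drops to a single bond, and C2-C1 drops to a double bond. Signs aside, the labelled atoms bear 0.24 e less charge at the transition state than at the reactant end of the path. Of every 100 steps computed alike whose labelled atoms bear over 0.10 e less charge, signs aside, at the transition state, acetonitrile in the conductor-like model lowers the barrier in 31, leaves it about the same in 35 and raises it in 34: this step is one of the 34 with the higher barrier; in SMD acetonitrile leaves this step's barrier about the same.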